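The forecaster could see drawn structures and little else: the molecules, the bonds that change, the level, the medium and what was asked. It could see no number of the calculation. A careful reader starts from the same place and asks what would have to be known, and in what order. The step on the page is `[cH:2]1[cH:9][n:4][n:5][cH:1][n:8]1.[CH2:7]=[CH2:6]>>[CH:2]1=[N:8][C@@H:1]2[N:5]=[N:4][C@H:9]1[CH2:7][CH2:6]2`. The step drawn here, read from left to right, is a Diels-Alder reaction of an azine with an alkene. Partner A is `[cH:2]1[cH:9][n:4][n:5][cH:1][n:8]1`, which bears C1, C2, N4, N5, N8 and C9, and partner B is `[CH2:7]=[CH2:6]`, which bears C6 and C7.

Start with what the drawing alone settles. Partner A is a six-membered ring with nitrogen at N4, N5 and N8. C1 stands between N5 and N8, and C9 stands between N4 and C2. Two bonds form, C9-C7 and C1-C6, and they bridge the ring across C1 and C9. C7-C6 drops to a single bond. In the drawn product, N4-N5 and C2-N8 are double bonds.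

From this much, what could be argued? The forecaster reasoned that the three ring nitrogens made partner A a good acceptor. It reasoned that partner B had no donor group and would offer only a modest orbital match. It expected a further price for disrupting the ring. From these points it inferred a single figure for the barrier above the complex. The two ends of the ring were a separate matter. The forecaster reasoned that C1 was the more electron-deficient end and the better acceptor. It expected C1-C6 to be somewhat shorter and C9-C7 somewhat longer at the transition state. The forecaster thought both new bonds would still be far from their final length there. It judged from those distances that the transition state would be central.

Those are arguments, and each needs its number. A height means nothing until its convention is fixed: energies are given in electronic energy at ωB97M-V/def2-TZVP//B3LYP-D3(BJ)/def2-SVP in the gas phase, unless something else is named, and a barrier is counted from the complex of the two partners. Which pair of frontier orbitals stands closest? The gap from the HOMO of partner B to the LUMO of partner A at B3LYP-D3(BJ)/def2-SVP, 5.2 eV, is smaller than the gap from the HOMO of partner A to the LUMO of partner B at B3LYP-D3(BJ)/def2-SVP, 6.8 eV. Then comes the cost of reaching the saddle point: what does it take to deform each partner, and what does their contact give back? The 22.1 kcal/mol of electronic energy to distort partner A, the 8.4 kcal/mol of electronic energy to distort partner B and the electronic interaction energy of -15.6 kcal/mol between them add up to the barrier of 14.9 kcal/mol in electronic energy above the separated molecules at B3LYP-D3(BJ)/def2-SVP in the gas phase. The height that was asked about is the next thing: the step has a barrier of 21.0 kcal/mol in electronic energy above the complex of the two partners at ωB97M-V/def2-TZVP//B3LYP-D3(BJ)/def2-SVP in the gas phase. The blind forecast of 24.0 kcal/mol for the barrier in electronic energy above the complex of the two partners at ωB97M-V/def2-TZVP//B3LYP-D3(BJ)/def2-SVP in the gas phase was 3.0 kcal/mol too high. The step as a whole comes with a -18.3 kcal/mol reaction energy in electronic energy between the minima at the two ends of the path at ωB97M-V/def2-TZVP//B3LYP-D3(BJ)/def2-SVP in the gas phase.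

Now the geometry, since a height says nothing about shape. Where do the two new bonds have to end up? The optimised product has C9-C7 at 1.56 Å at the product end of the path and C1-C6 at 1.56 Å. How long is each at the saddle point? For the bond at C9, the optimised structure has C9-C7 at 2.16 Å at the transition state. The forecast of 2.35 Å for C9-C7 was 0.19 Å too long. Across the ring, the same structure has C1-C6 at 2.13 Å. The forecast of 2.15 Å for C1-C6 was 0.02 Å too long, which counts as a hit.

Lengths alone leave one question open: how much bond is there at those distances? A measure has to be named for that. Charges are IAO charges and bond orders are Wiberg bond orders in the IAO basis, at B3LYP-D3(BJ)/def2-SVP. The new bonds carry a bond order of 0.39 for C9-C7 at the transition state and a bond order of 0.39 for C1-C6. Elsewhere in the reacting frame, the saddle point holds a bond order of 1.63 for N4-N5, a bond order of 1.62 for C2-N8 and a bond order of 1.52 for C7-C6. Has any charge moved between the partners by then? Partner B has given up 0.09 e of charge at the transition state, and partner A has taken up 0.09 e of charge at the transition state. What of the timing of the two new bonds? Along the path C1-C6 and C9-C7 change together, and the structure has a synchronicity of 0.99 at the transition state. The path runs in one stage. On average the two forming bonds stand at 41% of their change in bond order at the transition state. One question remains, the place of the saddle point on the path: the blind forecast that the transition state would be central holds: the transition state is central.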